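On seeing the structures, the forecaster pictured a loss of dihydrogen through a six-membered array of reacting atoms. The starting amide is `C[C@@H](O)CC(N)=O`, and with labels it reads `C[C@@H](O)[CH2:5][C:2](=[O:3])[NH2:7]`. The products are `[H]/[N:7]=[C:2]1\[O:3][C@H:5]1[C@@H](C)O` and `[H][H]`. What has to happen can be read from the drawings. C5-H5 breaks and N7-H7 breaks. H5-H7 forms, and C5-O3 forms, which closes a three-membered ring of C2, O3 and C5.

What did the forecaster make of this? The forecaster reasoned that the two bonds to hydrogen are both strong. It mistakenly thought that the two hydrogens would be about equally protic, though the one on the amide nitrogen is clearly the more protic, and so it supposed that the new bond between them could draw on no helpful mismatch. The forecaster judged that the small ring with its exocyclic imine would be costly, and it reasoned that the product should therefore lie high above the reactant. On those grounds it expected a late transition state. It expected C5-H5 to be stretched past the midpoint of its breaking, and it expected H5-H7 to be close to its final length. The forecaster concluded that the barrier should stand near the top of what such eliminations of dihydrogen cost.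

What must be known to test this? The geometry of the saddle point is the place to begin. The calculation gives 0.86 Å for H5-H7 and 2.07 Å for C5-O3 and 1.79 Å for C5-H5 and 1.72 Å for N7-H7 at the transition state. Against what should these be held? The carbon-hydrogen bond starts from a C5-H5 distance of 1.10 Å at the reactant end of the path, and the dihydrogen ends with an H5-H7 distance of 0.76 Å at the product end of the path.

Distances alone do not say how far each bond has gone, and a convention is needed: charges are IAO charges and bond orders are Wiberg bond orders in the IAO basis, at B3LYP-D3(BJ)/def2-SVP. By that count, C5-H5 has made 79% of its change in bond order at the transition state, and H5-H7 has made 67% of its change in bond order. What of the ring closure? Here C5-O3 has made 38% of its change in bond order, and along the path C5-H5 changes before C5-O3. Over the whole set, the four forming and breaking bonds have made 66% of their change in bond order on average at the transition state. As for the course of the reaction, the path has a single stage.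

Do the two hydrogens differ in charge? At the start the calculation gives 0.13 e on H5 at the reactant end of the path and 0.27 e on H7. At the saddle point it gives -0.06 e on H5 at the transition state and 0.15 e on H7. The two hydrogens thus differ more in charge than the forecaster expected.

Now the energies, and a statement of how they are counted: barriers are counted from the minimum at the reactant end of the path; unless something else is named they are given in electronic energy, in the gas phase, at ωB97M-V/def2-TZVP//B3LYP-D3(BJ)/def2-SVP. How high does the product side lie? The calculation gives a reaction energy of 74.4 kcal/mol in electronic energy between the minima at the two ends of the path at ωB97M-V/def2-TZVP//B3LYP-D3(BJ)/def2-SVP in the gas phase. How high is the saddle point, and how much does the answer depend on the method? According to the calculation, on this one geometry the barrier in electronic energy above the minimum at the reactant end of the path in the gas phase comes to 104.7 kcal/mol at B3LYP-D3(BJ)/def2-SVP, 111.4 kcal/mol at M06-2X/def2-TZVP and 109.1 kcal/mol at ωB97M-V/def2-TZVP.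

The guesses can now be taken one by one. On the look of the saddle point, the blind forecast that the transition state would be late holds: this is a late transition state. On the new bond between the hydrogens, the blind forecast of 0.95 Å for H5-H7 at the transition state came out 0.09 Å too long, which counts as a hit. On the breaking bond at carbon, the forecast of 1.55 Å for C5-H5 came out 0.24 Å too short. On the height of the climb, the blind forecast of 98.0 kcal/mol for the barrier in electronic energy above the minimum at the reactant end of the path at ωB97M-V/def2-TZVP//B3LYP-D3(BJ)/def2-SVP in the gas phase came out 11.1 kcal/mol too low.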